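The bonds that have to be made and broken, called by their atom labels, are read off the drawing of the step: `C[C:9](=[O:7])[CH-:4][N+:2]#[C:5]c1ccccc1Cl>>C[c:9]1[o:7][c:5](-c2ccccc2Cl)[n:2][cH:4]1`. The step drawn here, read from left to right, is a ring closure of a C-acyl nitrile ylide to an oxazole. C5-O7 is the bond to make, and the drawing marks no bond as broken outright. I start on the left with one open-chain molecule carrying two formal charges, minus on C4 and plus on N2. C4 bears one hydrogen. C9 is the carbonyl carbon of an acetyl group, and O7 is its carbonyl oxygen. C5 is the carbon of the triple bond to N2, and it bears a benzene ring with a chlorine on the ring carbon next to the point of attachment. On the right stands one molecule with no formal charges, a five-membered ring of one oxygen, one nitrogen and three carbons. C5-O7 is the new bond that closes this ring, joining the carbonyl oxygen to the carbon of the former triple bond. Written with localised bonds, the ring has altered bonds around its atoms as well. C9-O7 drops to a single bond. C5-N2 drops to a double bond. C4-C9 rises to a double bond. A single level serves throughout, B3LYP-D3(BJ)/def2-SVP in the gas phase, for geometries and harmonic frequencies too; each reaction energy is the difference between the reactant and the product, each at its lowest located minimum: what the product side has, less what the reactant side has; the class is one in which one molecule becomes another; each species counts as an ideal gas at 1 atm, 298.15 K; what is called the entropy term is minus the temperature times the change of entropy: plus where entropy is lost, minus where it is gained. A correction of +4.7 kcal/mol leads from this step's reaction energy of -37.8 kcal/mol in electronic energy to -33.1 kcal/mol in free energy. Zero-point energy and thermal enthalpy give +1.5 kcal/mol of the correction, the entropy term +3.2 kcal/mol. Leaving the class aside and counting all 17,607 computed steps in which one molecule becomes another, none larger than 26 non-hydrogen atoms, +0.1 kcal/mol is the median correction, and from -1.6 kcal/mol to +3.1 kcal/mol lie four in five; so the rule by the count of molecules reads, for a step of no known class: its electronic reaction energy unchanged, with 3.0 kcal/mol as the margin. +4.0 kcal/mol is the median correction of 54 counted steps of this one class; four in five of them lie from +2.9 kcal/mol to +4.7 kcal/mol; the step told here stands at the upper end of that range. Knowing the class sharpens the estimate: add 4.0 kcal/mol to the electronic reaction energy of a further step to reach the one in free energy, margin 1.1 kcal/mol (how far that range reaches from its median: at least four in five of the counted steps stay within that margin); what the margin covers is the correction's spread, not the error of a reaction energy. This step by the count of molecules: -37.8 kcal/mol unchanged, against -33.1 kcal/mol from the calculation, a gap of 4.7 kcal/mol, outside the count's margin of 3.0 kcal/mol. With the class's median instead, -37.8 kcal/mol plus 4.0 kcal/mol makes -33.8 kcal/mol, 0.7 kcal/mol away from the computed -33.1 kcal/mol, inside the class's margin of 1.1 kcal/mol; of the two the class's rule lands nearer. B3LYP-D3(BJ)/def2-SVP puts this step's electronic reaction energy too high: on the same geometries ωB97M-V/def2-TZVP gives -45.8 kcal/mol.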